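On the left of `O=C1CC/[N+:7](=[CH:3]/C2CC2)[N-:1]1.C[CH:4]=[O:6]>>C[C@H:4]1[C@@H:3](C2CC2)[N:7]2CCC(=O)[N:1]2[O:6]1`, a cyclopropyl group and one hydrogen sit on C3, and C3 is double-bonded to the positively charged N7. N7 is bonded to N1, which carries the negative charge and stands next to a carbonyl group. That carbonyl group belongs to a five-membered ring. The other molecule, `C[CH:4]=[O:6]`, has a methyl group and a hydrogen on C4, and C4 is double-bonded to O6. Reading across to the right-hand side, two bonds form, C3-C4 and N1-O6, and C3-N7 and C4-O6 each drop to a single bond. The step drawn here, read from left to right, is a 1,3-dipolar cycloaddition of an azomethine imine to a carbonyl group. This way round is one of two ways in which these two partners could add; calculation alone does not settle which way such partners take in an experiment. The transition state of this path has the exo shape.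

How high is the saddle point between these two sides? And which number deserves the name "the barrier", given that the energy can be counted in several kinds and from more than one starting point? One convention first: unless something else is named, an energy here is an electronic energy at ωB97M-V/def2-TZVP on geometries from B3LYP-D3(BJ)/def2-SVP in the gas phase and a barrier is counted from the separated molecules.

Bare electronic energy is where the count begins, with a 24.8 kcal/mol barrier at ωB97M-V/def2-TZVP//B3LYP-D3(BJ)/def2-SVP in the gas phase, in electronic energy, above the separated molecules. Zero-point energy is the energy of vibration that a molecule keeps even in its lowest state. With that term included, the step shows a 26.9 kcal/mol barrier at ωB97M-V/def2-TZVP//B3LYP-D3(BJ)/def2-SVP in the gas phase, in electronic energy with zero-point energy, above the separated molecules. The next kind is enthalpy, with a 25.8 kcal/mol barrier at ωB97M-V/def2-TZVP//B3LYP-D3(BJ)/def2-SVP in the gas phase, in enthalpy, above the separated molecules. Free energy follows, with a 39.9 kcal/mol barrier at ωB97M-V/def2-TZVP//B3LYP-D3(BJ)/def2-SVP in the gas phase, in free energy (harmonic, 1 atm), above the separated molecules. A separate treatment of the low vibrations gives a 40.3 kcal/mol barrier at ωB97M-V/def2-TZVP//B3LYP-D3(BJ)/def2-SVP in the gas phase, in free energy (low modes after Grimme, 1 atm), above the separated molecules. Moving the standard state within that same treatment gives a 38.4 kcal/mol barrier at ωB97M-V/def2-TZVP//B3LYP-D3(BJ)/def2-SVP in the gas phase, in free energy (low modes after Grimme, 1 M), above the separated molecules. The harmonic treatment with that standard state has a 38.0 kcal/mol barrier at ωB97M-V/def2-TZVP//B3LYP-D3(BJ)/def2-SVP in the gas phase, in free energy (harmonic, 1 M), above the separated molecules.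

All of these count from the separated molecules. The two partners can also sit together as a complex at the reactant end of the path, and that minimum is a starting point of its own. From there the calculation has a 35.3 kcal/mol barrier at ωB97M-V/def2-TZVP//B3LYP-D3(BJ)/def2-SVP in the gas phase, in electronic energy, above the complex of the two partners. With the low-mode treatment, that zero brings a 37.9 kcal/mol barrier at ωB97M-V/def2-TZVP//B3LYP-D3(BJ)/def2-SVP in the gas phase, in free energy (low modes after Grimme, 1 atm), above the complex of the two partners. How far apart do the two zeros lie? Counted from the complex of the two partners the barrier in electronic energy at B3LYP-D3(BJ)/def2-SVP in the gas phase is 12.3 kcal/mol higher than counted from the separated molecules. The depth of the complex is no sharp number here: in a double-zeta basis close partners borrow each other's basis functions, and that lowers both the complex and the transition state by a few kcal/mol against the separated molecules.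

That leaves the other end of the path, the product `C[C@@H]1ON2C(=O)CCN2[C@@H]1C1CC1`. The step has a 21.5 kcal/mol reaction energy at ωB97M-V/def2-TZVP//B3LYP-D3(BJ)/def2-SVP in the gas phase, in electronic energy, between the minima at the two ends of the path. It also has a 28.6 kcal/mol reaction energy at B3LYP-D3(BJ)/def2-SVP in the gas phase, in electronic energy, between the minima at the two ends of the path.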